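`C[C:4](=[O:5])[C:6](C(F)(F)F)=[C:3]=[O:10].[CH:2]#[CH:7]>>C[c:4]1[o:5][cH:2][cH:7][c:3](=[O:10])[c:6]1C(F)(F)F`

`C[C:4](=[O:5])[C:6](c1ccccn1)=[C:3]=[O:10].[CH:2]#[CH:7]>>C[c:4]1[o:5][cH:2][cH:7][c:3](=[O:10])[c:6]1-c1ccccn1`

Read from left to right, both reactions drawn here are of one class: each is a [4+2] cycloaddition of an alpha-oxoketene with an alkyne to a 4H-pyran-4-one.

In both the trifluoromethyl member and the 2-pyridyl member the partner is ethyne, with its carbons C2 and C7, and the other molecule has one and the same reacting skeleton: an acetyl group, whose carbon C4 carries the oxygen O5, stands on C6, and C6 is double-bonded to the ketene carbon C3, which carries O10. In both members two bonds form, O5-C2 and C3-C7, and none breaks. In the drawing, O5-C4 drops to a single bond, C6-C3 drops to a single bond, C4-C6 rises to a double bond, and C2-C7 drops to a double bond. The one change from member to member is the group on C6. The trifluoromethyl member has a trifluoromethyl group there, bonded through its carbon; the 2-pyridyl member has a pyridine ring, bonded through the ring carbon next to the ring nitrogen. C6 forms no new bond itself; it stands directly next to C3, an atom of the new bond C3-C7, and next to C4. Each product is a six-membered ring holding one ring oxygen and a ketone. In it, O5 stands between C4 and C2, C7 between C2 and C3, and O10 remains on C3 as the ketone oxygen; C4 bears the methyl group, and C6 bears the varied group.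

No lower barrier is named where the two lie within 1.0 kcal/mol; one set of geometries, from B3LYP-D3(BJ)/def2-SVP, serves both levels; the barriers are given in electronic energy, in the gas phase; both members' barriers are counted from the separated molecules.

For the trifluoromethyl member the barrier at B3LYP-D3(BJ)/def2-SVP is 15.1 kcal/mol, for the 2-pyridyl member it is 20.2 kcal/mol: the trifluoromethyl member has the lower barrier, by 5.1 kcal/mol.

At B3LYP-D3(BJ)/def2-TZVP the calculation gives 18.4 kcal/mol for the trifluoromethyl member and 23.2 kcal/mol for the 2-pyridyl member; the gap is 4.8 kcal/mol, and the lower barrier is the trifluoromethyl member's.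

The change from B3LYP-D3(BJ)/def2-SVP to B3LYP-D3(BJ)/def2-TZVP moves the trifluoromethyl member's barrier by +3.3 kcal/mol and the 2-pyridyl member's by +3.0 kcal/mol: the gap (the 2-pyridyl member's barrier less the trifluoromethyl member's) goes from +5.1 kcal/mol to +4.8 kcal/mol and so moves by 0.3 kcal/mol.

With 299 pairs of 216 reactions of this class counted, the median size of a barrier's move is 3.6 kcal/mol, that of a gap's move 0.3 kcal/mol; 0.6 kcal/mol or less is the move of eight gaps in ten; the order that is called at B3LYP-D3(BJ)/def2-SVP, in 196 pairs, stands at B3LYP-D3(BJ)/def2-TZVP in 179, is turned round in none and is too close to call in 17; this pair is among those counted.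

Turning to a further pair of the class, the gap at B3LYP-D3(BJ)/def2-SVP carries over to B3LYP-D3(BJ)/def2-TZVP as it is, within 0.6 kcal/mol in eight cases of ten; against a gap's 0.3 kcal/mol, a barrier's own median move is 3.6 kcal/mol: twice as much or more; how true either level is lies outside these numbers.

For this pair the gap's move is 0.3 kcal/mol: within the 0.6 kcal/mol that covers eight cases of ten; the order of the two holds, with the trifluoromethyl member the lower at B3LYP-D3(BJ)/def2-SVP as at B3LYP-D3(BJ)/def2-TZVP.

How often such an estimate holds was counted on some computed cases of the class; for further cases it may hold less often.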